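Start with the ring in `C=C[C:6]#[N+:1][O-:3].C[C:9]1=[CH:4]C1>>C=C[C:6]1=[N:1][O:3][C@@H:4]2C[C@:9]12C`: at the saddle point the reacting atoms form a ring of five atoms, C6, N1, O3, C4 and C9. Two of its edges are new bonds, C6-C9 and O3-C4.

Now the two partners on the left. `C=C[C:6]#[N+:1][O-:3]` is a nitrile oxide with a vinyl group on its carbon: C6 is triple-bonded to N1, N1 carries the formal plus charge and O3 the formal minus charge. `C[C:9]1=[CH:4]C1` is a cyclopropene: C9 carries the methyl group, C4 carries a hydrogen, and the two share the double bond of a three-membered ring whose third corner is an unlabelled methylene carbon.

Read the pairing off the labels. C6 bonds to C9, the end with the methyl group, and O3 bonds to C4, the end with the hydrogen. The new bonds start from the two ends of the three-atom chain C6, N1, O3 and reach the two ends of one double bond, so this is a dipolar cycloaddition.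

On the right, the five-membered ring of `C=C[C:6]1=[N:1][O:3][C@@H:4]2C[C@:9]12C` holds C6, N1, O3, C4 and C9, with a double bond between C6 and N1. The product carries no formal charges. The three-membered ring is still there, fused to the new ring along C9-C4, so C9 and C4 belong to both rings. The vinyl group stays on C6 with its double bond untouched, the methyl group stays on C9, and C4 keeps its hydrogen.

Each number in a solvent rests on single points at the gas-phase geometries, in electronic energy at B3LYP-D3(BJ)/def2-SVP, and is set against the gas phase; the barrier is counted from the complex of the two partners; up to 0.5 kcal/mol counts as about the same. For this step the calculation gives a barrier of 13.6 kcal/mol in the gas phase. In the conductor-like model acetonitrile raises the barrier by 0.6 kcal/mol and toluene raises it by 0.3 kcal/mol: the second counts as about the same as in the gas phase. In SMD acetonitrile raises the barrier by 0.9 kcal/mol and toluene raises it by 0.9 kcal/mol. C9 bears the methyl group and C6 the vinyl group, so the new C6-C9 bond joins two substituted carbons. The two continuum models part most for toluene: SMD gives a barrier 0.6 kcal/mol higher than the conductor-like model. Charges are IAO charges. The labelled atoms are C6, N1 and O3 of the nitrile oxide and C4 and C9 of the cyclopropene; at them C6-C9 and O3-C4 form, C9-C4 drops to a single bond and C6-N1 drops to a double bond. Signs aside, the labelled atoms bear 0.18 e less charge at the transition state than at the reactant end of the path. Of every 100 steps computed alike whose labelled atoms bear over 0.10 e less charge, signs aside, at the transition state, acetonitrile in the conductor-like model lowers the barrier in 31, leaves it about the same in 36 and raises it in 33: this step is one of the 33 with the higher barrier; in SMD acetonitrile raises this step's barrier.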